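The bonds at stake in `O[CH:4]=[O:1].[H]/[N:7]=[C:6](/C)N>>C[C@@:6]1(N)[O:1][C@@H:4](O)[NH:7]1` are N7-C4, C6-O1, C4-O1 and C6-N7. Sorted by what happens to the bonds, this step stands with steps that start from two molecules, from a public data set, recomputed alike, in which likewise a carbon-nitrogen bond forms, a carbon-oxygen bond forms, a carbon-nitrogen double bond becomes a single bond and a carbon-oxygen double bond becomes a single bond. The class takes in which changing bonds share an atom and leaves out all else in a structure; in size the members go up to 9 non-hydrogen atoms. Formic acid brings C4, a carbonyl carbon that carries one hydrogen and a hydroxyl group and is doubly bonded to O1. Acetamidine brings C6, which carries a methyl group and an amino group and is doubly bonded to N7, and N7 in turn carries one hydrogen. Both molecules are neutral as drawn, and each offers one of the two double bonds that react. The nitrogen of the amidine's double bond joins the carbon of the acid: N7-C4 forms. The oxygen of the acid's double bond joins the carbon of the amidine: C6-O1 forms. C4-O1 drops to a single bond, and C6-N7 drops to a single bond. All the atoms of both molecules end up in one neutral product. New in it is a ring of four atoms, in the order C6, O1, C4, N7. C6 now bears the methyl group, the amino group, O1 and N7, and C4 bears its hydrogen, the hydroxyl group, O1 and N7, each as a stereocentre in the drawing. Geometries from B3LYP-D3(BJ)/def2-SVP; on them electronic energies in the gas phase, barriers from the separated molecules. +0.3 kcal/mol: by so much this step's barrier moves from B3LYP-D3(BJ)/def2-SVP, 33.6 kcal/mol, to ωB97M-V/def2-TZVP, 33.9 kcal/mol. For that change the class's median is +1.0 kcal/mol over 88 steps computed alike; eight of ten lie between -0.4 kcal/mol and +2.4 kcal/mol; this step lies inside that span. The class's median move, +1.0 kcal/mol, is smaller than the allowance, so it is the allowance that counts; for a next step of this class computed alike, add the class's median to its barrier at B3LYP-D3(BJ)/def2-SVP and allow 1.4 kcal/mol either way for the barrier at ωB97M-V/def2-TZVP: it held in eight of ten or more of these steps. Taken as it is, this step's barrier at B3LYP-D3(BJ)/def2-SVP misses the one at ωB97M-V/def2-TZVP by 0.3 kcal/mol; adding the median gives 34.6 kcal/mol and leaves 0.7 kcal/mol: within the allowance; on this step the median added makes the miss larger, not smaller. The 88 steps counted include this step.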